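I start with what the forecaster had. It had the structures, the bonds that change, the level and the medium. It had no number of the calculation, so I keep every number out until its reasoning is told.

Here is the step as drawn: `O=S(=O)(c1ccccc1)[CH:1]=[N+:5]=[N-:6].N#C[C:7]#[C:4]C#N>>N#C[C:7]1=[C:4](C#N)[N:6]=[N:5][C@H:1]1S(=O)(=O)c1ccccc1`. The step drawn here, read from left to right, is a 1,3-dipolar cycloaddition of a diazo compound to an alkyne. Partner A is `[N-:6]=[N+:5]=[CH:1]S(=O)(=O)c1ccccc1`, which bears C1, N5 and N6, and partner B is `N#C[C:7]#[C:4]C#N`, which bears C4 and C7.

I read the drawing before anything else. C1 carries the sulfonyl group and a hydrogen. C1 is bonded to N5, and N5 is bonded to N6. C4 and C7 are joined by a triple bond, and each of them carries a cyano group. Two bonds form, C1-C7 and N6-C4. C1-N5 drops to a single bond. C7-C4 is a double bond in the drawn product. The product ring holds C1, C7, C4, N6 and N5, so it has five atoms.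

Now the forecaster's line of thought. The forecaster reasoned that C1 would be the nucleophilic end of the dipole. It reasoned that N6 would be the far weaker end. The forecaster argued that the two cyano groups would make partner B a very strong acceptor. It expected the sulfonyl group to weaken C1 somewhat, and it judged that the acceptor should still decide matters. The forecaster concluded that the barrier from the complex should be low. It reasoned that a low barrier and a strong release of energy should make the transition state early. It expected a long C1-C7 distance at that point, and it expected a much longer N6-C4 distance.

That is the forecast. I turn to the calculation, and I take the geometry before any energy. The saddle point carries a single imaginary frequency of 371i cm-1. The path has a single stage. The reacting atoms form a ring of five atoms there.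

What is the distance at the carbon end? The optimised structure has C1-C7 at 2.17 Å at the transition state. The forecast of 2.20 Å for C1-C7 was 0.03 Å too long, which counts as a hit. And at the nitrogen end? The other new bond comes out with N6-C4 at 2.39 Å. The forecast of 2.75 Å for N6-C4 was 0.36 Å too long. The finished ring has C1-C7 at 1.48 Å at the product end of the path and N6-C4 at 1.43 Å.

Next I need a scale for the bonds. The charges are IAO charges and the bond orders are of Wiberg's kind, in the IAO basis, at B3LYP-D3(BJ)/def2-SVP. How far have the bonds come? The two new ones have a C1-C7 bond order of 0.34 at the transition state and an N6-C4 bond order of 0.22. The three old ones show a C1-N5 bond order of 1.30, a C7-C4 bond order of 2.23 and an N6-N5 bond order of 2.34. C1-C7 has made 32% of its change in bond order, and N6-C4 has made 19% of its change in bond order. On average the two forming bonds stand at 26% of their change in bond order. The blind forecast that the transition state would be early holds: the saddle point is early.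

As for the sequence, along the path C1-C7 changes before N6-C4. I note a synchronicity of 0.75 at the transition state for the pair. The motion over the saddle point comes next. C1-C7 makes up 63% of the stretching of the two forming bonds in the imaginary mode, and N6-C4 makes up 37% of the stretching of the two forming bonds in the imaginary mode.

Does charge pass between the partners? Partner A has given up 0.25 e of charge at the transition state, and partner B has taken up 0.25 e of charge at the transition state. I check one atom as well. C1 goes with -0.50 e on C1 at the reactant end of the path and -0.35 e on C1 at the transition state.

Now I am ready for energy. What follows is electronic energy at M06-2X/def2-TZVP on geometries from B3LYP-D3(BJ)/def2-SVP in the gas phase wherever nothing else is named, with each barrier counted from the complex of the two partners. What does the step release overall? The calculation has a -41.9 kcal/mol reaction energy in electronic energy between the minima at the two ends of the path at M06-2X/def2-TZVP//B3LYP-D3(BJ)/def2-SVP in the gas phase.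

What does bending the partners cost? The electronic distortion energy of partner A at B3LYP-D3(BJ)/def2-SVP in the gas phase, 16.2 kcal/mol, is larger than that of partner B, 12.9 kcal/mol. The distorted pair then has an electronic interaction energy of -21.1 kcal/mol between the two distorted partners at the transition state at B3LYP-D3(BJ)/def2-SVP in the gas phase.

How high is the climb? I begin with the cheapest treatment, which gives a barrier of 7.9 kcal/mol in electronic energy above the separated molecules at B3LYP-D3(BJ)/def2-SVP in the gas phase. Beside it stands a barrier of 16.2 kcal/mol in electronic energy above the complex of the two partners at B3LYP-D3(BJ)/def2-SVP in the gas phase. The depth of the complex is no sharp number here: in a double-zeta basis close partners borrow each other's basis functions, and that lowers both the complex and the transition state by a few kcal/mol against the separated molecules. What does a continuum do to that? Going from the gas phase to the SMD (solvation model based on density) continuum model of acetonitrile at B3LYP-D3(BJ)/def2-SVP, in electronic energy, lowers the barrier, counted from the separated molecules, by 2.0 kcal/mol. Going from the gas phase to the SMD (solvation model based on density) continuum model of toluene at B3LYP-D3(BJ)/def2-SVP, in electronic energy, moves the barrier, counted from the separated molecules, by 0.4 kcal/mol, which counts as about the same. I go back to the gas phase and run through the levels. The barrier in electronic energy above the complex of the two partners in the gas phase, always with the saddle point and the minima on both sides as optimised at B3LYP-D3(BJ)/def2-SVP, comes to 16.2 kcal/mol at B3LYP-D3(BJ)/def2-SVP, 17.8 kcal/mol at M06-2X/6-31G(d), 14.9 kcal/mol at PBE0-D3(BJ)/def2-SVP, 16.0 kcal/mol at PBE0-D3(BJ)/def2-TZVP and 20.0 kcal/mol at M06-2X/def2-TZVP. The blind forecast of 9.0 kcal/mol for the barrier in electronic energy above the complex of the two partners at M06-2X/def2-TZVP//B3LYP-D3(BJ)/def2-SVP in the gas phase was 11.0 kcal/mol too low.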